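Let us put two reactions on the board side by side, the fluoro member `F/[CH:7]=[CH:2]/[CH:4]=[CH2:9].CC(C)[CH:3]=[O:1]>>CC(C)[C@@H:3]1[CH2:9][CH:4]=[CH:2][C@@H:7](F)[O:1]1` and the cyano member `N#C/[CH:7]=[CH:2]/[CH:4]=[CH2:9].CC(C)[CH:3]=[O:1]>>CC(C)[C@@H:3]1[CH2:9][CH:4]=[CH:2][C@@H:7](C#N)[O:1]1`. We start with these two, and the other three join them shortly.

Look at what the pair has in common. Each has a chain of four carbons, C9, C4, C2 and C7, drawn with double bonds between C9 and C4 and between C2 and C7. Each meets the same partner, `CC(C)[CH:3]=[O:1]`, whose C3 carries a double bond to O1. Two bonds form. C9-C3 is the new bond from the methylene end of the chain to the carbonyl carbon, and C7-O1 is the new bond from the other end of the chain to the oxygen. As drawn, C3-O1 drops to a single bond, C9-C4 and C2-C7 drop to single bonds, and C4-C2 rises to a double bond. At the transition state the reacting atoms form a ring of six atoms: O1, C3, C9, C4, C2 and C7. Both products are drawn as a ring of six atoms holding one oxygen, with a double bond between C4 and C2.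

Now the other three chains join the board: the bromo member `[CH2:9]=[CH:4]/[CH:2]=[CH:7]/Br`, the chloro member `[CH2:9]=[CH:4]/[CH:2]=[CH:7]/Cl` and the hydrogen member `[CH2:9]=[CH:4][CH:2]=[CH2:7]`. All five share the aldehyde and the methylene end at C9. What differs is the group on C7, and C7 is itself a reacting atom, the one that takes up O1. The group therefore stands directly on a carbon that gains a new bond, while C9 at the other end of the chain looks alike in every member. We can sort the five as drawn. The fluoro, chloro and bromo members put a halogen on C7. The cyano member puts a carbon there, triple-bonded to a nitrogen. The hydrogen member leaves C7 as a methylene carbon. In the four substituted products, C7 is a ring carbon bearing the group, right beside the ring oxygen.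

That gives us our open questions. How high is the climb for each member? Which other quantity changes from member to member along with it? How far has each new bond come at the transition state?

From here on we need energies: what follows is electronic energy at ωB97M-V/def2-TZVP on geometries from B3LYP-D3(BJ)/def2-SVP in the gas phase wherever nothing else is named, with each barrier counted from the separated molecules. Each member's transition state is the exo one; the endo paths are not compared here. In the calculation, the lowest barrier in electronic energy above the separated molecules at ωB97M-V/def2-TZVP//B3LYP-D3(BJ)/def2-SVP in the gas phase in the series is 24.2 kcal/mol, for the fluoro member. On the other side of the board, the highest barrier in electronic energy above the separated molecules at ωB97M-V/def2-TZVP//B3LYP-D3(BJ)/def2-SVP in the gas phase in the series is 29.9 kcal/mol, for the cyano member. The span between those two comes out as a range of 5.7 kcal/mol between the lowest and the highest value of the barrier in electronic energy above the separated molecules at ωB97M-V/def2-TZVP//B3LYP-D3(BJ)/def2-SVP in the gas phase in the series. Turning to the bromo and chloro members, the barrier in electronic energy above the separated molecules at ωB97M-V/def2-TZVP//B3LYP-D3(BJ)/def2-SVP in the gas phase for the bromo member, 27.0 kcal/mol, and that for the chloro member, 26.5 kcal/mol, are about the same. The hydrogen member stands with a 27.9 kcal/mol barrier in electronic energy above the separated molecules at ωB97M-V/def2-TZVP//B3LYP-D3(BJ)/def2-SVP in the gas phase for the hydrogen member.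

That is the climb. We now take the other quantities one at a time, and we begin with the energy of the whole reaction, from the separate molecules to the ring. In rising order of the reaction energy in electronic energy between the separate, relaxed molecules of the two sides at ωB97M-V/def2-TZVP//B3LYP-D3(BJ)/def2-SVP in the gas phase: the fluoro member, -36.2 kcal/mol; the bromo member, -33.2 kcal/mol, and the chloro member, -32.3 kcal/mol, about the same; the hydrogen member, -26.7 kcal/mol; the cyano member, -23.4 kcal/mol. Does the reaction energy go along with the barrier here? Among the five members, in every pair that differs in both, the lower barrier in electronic energy above the separated molecules at ωB97M-V/def2-TZVP//B3LYP-D3(BJ)/def2-SVP in the gas phase goes with the lower reaction energy between the separate, relaxed molecules of the two sides.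

Now the new bonds: bond orders are Wiberg bond orders in the IAO basis, at B3LYP-D3(BJ)/def2-SVP. How evenly do C9-C3 and C7-O1 change at the transition state? In rising order of the synchronicity at the transition state: the bromo member, 0.75, and the chloro member, 0.75, and the cyano member, 0.79, and the fluoro member, 0.80, about the same; the hydrogen member, 0.88.

Which of the two new bonds has come further in the bromo member? C9-C3 is further along than C7-O1 at the transition state of the bromo member. In the optimised structure, C9-C3 has made 50% of its change in bond order at the transition state of the bromo member, and C7-O1 has made 30% of its change in bond order. Its chloro neighbour on the board gets the same question. C9-C3 is further along than C7-O1 at the transition state of the chloro member, and the two forming bonds have made 40% of their change in bond order on average at the transition state of the chloro member.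

Back to the two reactions we opened with, and to where each saddle point sits on its path. The transition state of the fluoro member is early, and the two forming bonds have made 38% of their change in bond order on average at the transition state of the fluoro member. The transition state of the cyano member is central, and the two forming bonds have made 43% of their change in bond order on average at the transition state of the cyano member. Of the other three, the transition state of the bromo member is early, the transition state of the chloro member is early, and the transition state of the hydrogen member is central.

One quantity is still open, the distances across the two forming bonds, and we read them off the optimised structures. The halogen pair from the last paragraph has C9-C3 at 2.00 Å and C7-O1 at 2.06 Å at the transition state of the bromo member, and C9-C3 at 2.00 Å and C7-O1 at 2.06 Å at the transition state of the chloro member. The cyano structure has C9-C3 at 1.97 Å and C7-O1 at 2.06 Å at the transition state of the cyano member. The hydrogen structure has C9-C3 at 2.06 Å and C7-O1 at 2.02 Å at the transition state of the hydrogen member. The board also carries C9-C3 at 2.06 Å and C7-O1 at 2.03 Å at the transition state of the fluoro member. Does the C9-C3 distance at the transition state go along with the barrier? Among the five members, in four of the five pairs that differ in both, the lower barrier in electronic energy above the separated molecules at ωB97M-V/def2-TZVP//B3LYP-D3(BJ)/def2-SVP in the gas phase goes with the longer C9-C3 distance at the transition state, in the other one with the shorter; in three further pairs the barrier differs though that distance does not.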